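`C[C:1](C)=[CH2:7].C[C:3](=[O:6])[O:2][OH:5]`

What does it do to the oxygen transfer from `C[C:3](=[O:6])[O:2][OH:5]` when one methyl group on the alkene carbon C1 is replaced by a methoxy group?

Begin with the drawings. The methyl member pairs that peroxy acid with `[CH2:7]=[C:1](C)C`, the methoxy member with `[CH2:7]=[C:1](C)OC`. In both alkenes C1 is double-bonded to the methylene carbon C7. In the methyl member C1 bears two methyl groups, and in the methoxy member it bears one methyl group and one methoxy group. Nothing else differs between the two reactions.

Now look at what has to happen. O5, the oxygen that carries H5, ends up bonded to both alkene carbons: C1-O5 forms and C7-O5 forms, which closes the ring of `C[C:1]1(C)[CH2:7][O:5]1` or `CO[C@@:1]1(C)[CH2:7][O:5]1`. O5-O2 breaks, O5-H5 breaks, and H5-O6 forms, which leaves `CC(=O)O`. The group that was changed sits directly on an atom that gains a bond, and C7, the other carbon that gains one, is next to that atom.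

That leaves three questions. How high is the barrier in each member? Which of the two new bonds to O5 feels the change? Does the change reach the hydrogen on its way from O5 to O6?

Take the barrier, and note that energies are given in electronic energy at ωB97M-V/def2-TZVP//B3LYP-D3(BJ)/def2-SVP in the gas phase, unless something else is named, and a barrier is counted from the separated molecules. In the calculation, going from the methyl member to the methoxy member lowers the barrier in electronic energy above the separated molecules at ωB97M-V/def2-TZVP//B3LYP-D3(BJ)/def2-SVP in the gas phase by 1.9 kcal/mol, from 21.7 kcal/mol to 19.8 kcal/mol.

Now go to the two transition states and take the bonds one at a time. For anything about how far a bond has come, bond orders are Wiberg bond orders in the IAO basis, at B3LYP-D3(BJ)/def2-SVP. The group stands on C1. The bond to ask about next is C1-O5. C1-O5 at the transition state of the methyl member, 2.13 Å, is shorter than that bond at the transition state of the methoxy member, 2.42 Å. How far has that bond come? The share of its change in bond order that C1-O5 has made at the transition state of the methyl member, 28%, is larger than that at the transition state of the methoxy member, 13%.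

Then its partner at the methylene end, C7-O5. C1-O5 at the transition state of the methyl member, 2.13 Å, is longer than C7-O5, 2.04 Å, and C1-O5 at the transition state of the methoxy member, 2.42 Å, is longer than C7-O5, 2.02 Å. As for progress in the methoxy member, C7-O5 is further along than C1-O5 at the transition state of the methoxy member.

Next comes the hydrogen on its way from O5 to O6, and H5-O6 is the distance to read. H5-O6 at the transition state of the methoxy member, 1.67 Å, is longer than that bond at the transition state of the methyl member, 1.61 Å. Set beside the bonds of the hydrogen, C1-O5 is further along than O5-H5 at the transition state of the methyl member, and C1-O5 and H5-O6 are about equally far along at the transition state of the methoxy member.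

That leaves O5-O2, the bond that breaks in the peroxy acid. At the transition state of the methyl member, O5-O2 is further along than H5-O6, and O5-O2 is further along than H5-O6 at the transition state of the methoxy member.

Across the other measures of the step, the two members are about the same in the C7-O5 distance, the O5-H5 distance, the O5-O2 distance, the share of its change in bond order that C7-O5 has made, the share of its change in bond order that H5-O6 has made, the share of its change in bond order that O5-H5 has made and the share of its change in bond order that O5-O2 has made, all at the transition state. The transition state is early in both members. Computed for the whole step, the reaction energy in electronic energy between the separate, relaxed molecules of the two sides at ωB97M-V/def2-TZVP//B3LYP-D3(BJ)/def2-SVP in the gas phase for the methyl member, -51.0 kcal/mol, is lower than that for the methoxy member, -49.1 kcal/mol.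

Does the C1-O5 distance at the transition state go along with the barrier here?

In this pair the lower barrier in electronic energy above the separated molecules at ωB97M-V/def2-TZVP//B3LYP-D3(BJ)/def2-SVP in the gas phase goes with the longer C1-O5 distance at the transition state.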